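Question: for the fragmentation `C[C:4](=O)[C:7](O)(O)[CH:6](C)C>>C[C:6](C)=[C:7](O)O.C[CH:4]=O`, how does the computed barrier differ from one level of theory to another when the geometries stay as they are?

Answer. Two bonds break, C6-H6 and C7-C4. One new bond forms, C4-H6. Between the two carbon atoms that stay joined, C7-C6 rises to a double bond. In the reactant `C[C:4](=O)[C:7](O)(O)[CH:6](C)C`, C7 carries two hydroxyl groups and is joined on one side to the acetyl carbon C4 and on the other to C6, which holds two methyl groups and H6. The hydrogen H6 passes from C6 to C4, and the acetyl group departs with it as the aldehyde `C[CH:4]=O`. What remains is the alkene `C[C:6](C)=[C:7](O)O`, with both hydroxyl groups still on C7. At the saddle point the reacting atoms C4, H6, C6 and C7 form a ring of four atoms.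

The saddle point and the minima on both sides of it were optimised at B3LYP-D3(BJ)/def2-SVP; every other level is a single point on these geometries. Three questions are open. What does the dispersion term do to the barrier? What does each change of level do to it? How high is it at each level?

An energy needs its convention: unless something else is named, an energy here is an electronic energy at B3LYP-D3(BJ)/def2-SVP in the gas phase, and a barrier is counted from the minimum at the reactant end of the path.

The dispersion term is taken by itself: at B3LYP-D3(BJ)/def2-SVP, in electronic energy, the D3(BJ) dispersion term moves the barrier, counted from the minimum at the reactant end of the path, by 0.5 kcal/mol, which counts as about the same. Next come the two levels with the triple-zeta basis set. For one of them, in electronic energy in the gas phase, the change from B3LYP-D3(BJ)/def2-SVP to M06-2X/def2-TZVP//B3LYP-D3(BJ)/def2-SVP raises the barrier, counted from the minimum at the reactant end of the path, by 4.2 kcal/mol. For the other, in electronic energy in the gas phase, the change from B3LYP-D3(BJ)/def2-SVP to ωB97M-V/def2-TZVP//B3LYP-D3(BJ)/def2-SVP raises the barrier, counted from the minimum at the reactant end of the path, by 4.1 kcal/mol.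

Now the barriers themselves, in the same order of levels. At the geometry's own level the four-atom ring is reached over a 66.4 kcal/mol barrier in electronic energy above the minimum at the reactant end of the path at B3LYP-D3(BJ)/def2-SVP in the gas phase. With the dispersion term left out, the calculation gives a 66.9 kcal/mol barrier in electronic energy above the minimum at the reactant end of the path at B3LYP/def2-SVP//B3LYP-D3(BJ)/def2-SVP in the gas phase. The single points of the third level yield a 70.6 kcal/mol barrier in electronic energy above the minimum at the reactant end of the path at M06-2X/def2-TZVP//B3LYP-D3(BJ)/def2-SVP in the gas phase. The fourth level has a 70.6 kcal/mol barrier in electronic energy above the minimum at the reactant end of the path at ωB97M-V/def2-TZVP//B3LYP-D3(BJ)/def2-SVP in the gas phase.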